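How do I read this step from its two structures, and what can I carry to a further one? Read the groups off the drawing: `COC(OC)[C:8]#[N+:3][N-:6]/[CH:9]=[CH:1]/C>>COC(OC)[C:8]1=[N:3][N:6]=[CH:9][C@H:1]1C`. The step drawn here, read from left to right, is a 1,5-electrocyclisation of an N-vinyl nitrile imine.

On the left, C8 carries a dimethoxymethyl group, a carbon with one hydrogen and two methoxy groups. C8 is triple-bonded to N3, which bears a formal positive charge, and N3 is joined to N6, which bears a formal negative charge. N6 is bonded to C9, a carbon with one hydrogen. C9 is double-bonded to C1, and C1 carries one hydrogen and a methyl group, with the methyl group drawn trans to N6 across that double bond. The reactant is an open chain. The product is a five-membered ring with two adjacent nitrogens, and it has no formal charges. The new bond is C8-C1, which closes the ring, and the step breaks no bond. N6-C9 rises to a double bond, and C9-C1 drops to a single bond. C8-N3, triple on the left, stands double on the right. C1 is a ring carbon on the right, bearing its hydrogen and methyl group, and it is drawn as a stereocentre.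

Reaction energies are differences between the reactant and the product, each at its lowest located minimum; one set of geometries, optimised at B3LYP-D3(BJ)/def2-SVP, serves both levels; the comparison is of electronic energies in the gas phase. From B3LYP-D3(BJ)/def2-SVP to ωB97M-V/def2-TZVP this step's reaction energy goes from -39.5 kcal/mol to -51.3 kcal/mol, a shift of -11.8 kcal/mol. For this class (153 counted steps), shifts run from -12.7 kcal/mol to -10.4 kcal/mol in eight cases of ten, with a median of -11.4 kcal/mol; this step, one of those counted, lies inside that span. For a further step in this class, the reaction energy at ωB97M-V/def2-TZVP is estimated as the one at B3LYP-D3(BJ)/def2-SVP less 11.4 kcal/mol, usually to within 1.3 kcal/mol (how far that span reaches from its median); the margin is on the shift between the two levels alone, not on how accurate either level is. This step by the rule: -39.5 kcal/mol less 11.4 kcal/mol comes to -50.9 kcal/mol, against -51.3 kcal/mol at ωB97M-V/def2-TZVP; the difference, 0.4 kcal/mol, is inside the margin; without the median shift the two values lie 11.8 kcal/mol apart.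

How often such an estimate holds was counted on some computed cases of the class; for further cases it may hold less often.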